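Let us stand at the reactant end of the path and draw the whole step on the board: `Fc1cc(F)c[c:9]([S@@+:2]([CH2-:5])[CH2:3][CH3:4])c1>>Fc1cc(F)c[c:9]([S:2][CH3:5])c1.[CH2:3]=[CH2:4]`. The reactant alone is `[CH2-:5][S@@+:2]([CH2:3][CH3:4])[c:9]1cc(F)cc(F)c1`. Sulfur S2 holds three carbon neighbours: C9 of the aromatic ring, C3 of the ethyl group, and C5, a methylene end with a formal negative charge. S2 itself carries the formal positive charge. The ring bears two fluorine atoms, both meta to C9. The ethyl group runs from C3 to C4, and H4 is one of the hydrogens on C4. On the right of the arrow we draw `[CH3:5][S:2][c:9]1cc(F)cc(F)c1`, where S2 keeps C9 and C5, and `[CH2:3]=[CH2:4]`, made of C3 and C4.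

Reading across the arrow, we count what has to happen. H4-C5 forms. H4-C4 breaks. C3-S2 breaks. C4-C3 rises to a double bond. C5 ends up as a methyl group holding the former H4, and S2 is left with two carbon neighbours and no formal charge.

The step drawn here, read from left to right, is an alpha',beta elimination of a free sulfonium ylide over five centres, the ylide carbon taking the beta hydrogen, giving an alkene and a sulfide.

So much can be read from the drawing; the rest needs numbers. For everything on this board, energies are given in electronic energy at B3LYP-D3(BJ)/def2-SVP in the gas phase and a barrier is counted from the minimum at the reactant end of the path, unless something else is named. Likewise, the bond orders are of Wiberg's kind, in the IAO basis and the charges are IAO charges.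

We keep our eyes on H4 and on C3-S2. In the calculation, 1% into the stretch of the path in which the bonds change, the electronic energy at B3LYP-D3(BJ)/def2-SVP in the gas phase stands at 5.3 kcal/mol above the minimum at the reactant end of the path; H4-C5 is 2.58 Å long (bond order 0.02), H4-C4 is 1.10 Å long (0.93), C3-S2 is 1.92 Å long (0.76).

Where does the transition state lie?

The transition state comes at 56% of the stretch of the path in which the bonds change. At that saddle point we read H4-C5, H4-C4 and C3-S2 once again: 56% into the stretch of the path in which the bonds change, the electronic energy at B3LYP-D3(BJ)/def2-SVP in the gas phase stands at 12.6 kcal/mol above the minimum at the reactant end of the path; H4-C5 is 1.75 Å long (bond order 0.25), H4-C4 is 1.21 Å long (0.70), C3-S2 is 2.30 Å long (0.44). The path goes on beyond the point at 56% of that stretch: the energy there is still 47.5 kcal/mol above the minimum at the product end of the path. The calculation gives a reaction energy that comes to -34.9 kcal/mol in electronic energy between the minima at the two ends of the path at B3LYP-D3(BJ)/def2-SVP in the gas phase.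

How high is the climb from the reactant end? The climb in the calculation is a 12.6 kcal/mol barrier in electronic energy above the minimum at the reactant end of the path at B3LYP-D3(BJ)/def2-SVP in the gas phase. Right beside it stands a 21.0 kcal/mol barrier in electronic energy above the minimum at the reactant end of the path at ωB97M-V/def2-TZVP//B3LYP-D3(BJ)/def2-SVP in the gas phase.

Along the path the bonds change in one stage. Within that picture, do H4-C4 and H4-C5 change together, or one after the other? Along the path H4-C4 and H4-C5 change together.

And how do those two stand against C3-S2 at the saddle point, which of them has come further? At the transition state, H4-C5 is less advanced than C3-S2, and at the transition state, H4-C4 is less advanced than C3-S2.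

How far along their change in bond order does that place the three bonds? At the transition state the three forming and breaking bonds stand, on average, at 34% of their change in bond order; under 40% counts as early and over 60% as late, so it is early; the per cent of the stretch measures something else, the place on the way.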